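Question: how high is the barrier, and what does the transition state look like, for the step `[H]/N=[CH:2]\[CH2:7]C[C:8](=O)[NH2:4]>>O=[C:8]1C[CH2:7]1.[H]/N=[CH:2]\[NH2:4]`?

The forecaster thought at once of an exchange of two single bonds across four centres. The atoms concerned can be read off the labelled reactant `[H]/N=[CH:2]\[CH2:7]C[C:8](=O)[NH2:4]`. C2 is the imine carbon, C7 the methylene group next to it, C8 the amide carbon and N4 the amide nitrogen. One further methylene group stands between C7 and C8. Four bonds change in this step. C7-C2 breaks. C8-N4 breaks. C7-C8 forms, and with the methylene group in between it closes a ring of three carbons, the ketone `O=[C:8]1C[CH2:7]1`. N4-C2 forms and gives `[H]/N=[CH:2]\[NH2:4]`. The reacting atoms C2, C7, C8 and N4 make up a ring of four atoms at the transition state.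

The forecaster reasoned that such a four-centre exchange has neither a polar leaving group nor a lone pair free to attack C2. It reasoned that N4 would have to give up its conjugation with the carbonyl group in order to bind C2, and that the new conjugation at the imine end would repay this only in part. The three-membered ketone on the product side should, in the forecaster's view, make the step cost energy overall. The forecaster concluded that the barrier would be very large for a thermal step. The forecaster inferred that the transition state would be late.

On the geometry, the forecaster argued that C7 and C8 would only need to shorten a nonbonded contact to a bonding one. It expected a partly closed distance there at a late saddle point. The forecaster pictured N4 and C2 as having to be brought in from afar as the chain folds, and it expected this contact to be advanced yet still clearly stretched.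

Now the calculation, beginning with the geometry. For the ring-closing bond the calculation gives C7-C8 at 2.09 Å at the transition state, against C7-C8 at 1.47 Å at the product end of the path. On this distance: the blind forecast of 2.00 Å for C7-C8 at the transition state came out 0.09 Å too short, which counts as a hit. For the bond from nitrogen to the imine carbon the calculation gives N4-C2 at 1.50 Å, against N4-C2 at 1.37 Å at the product end of the path. On this distance: the blind forecast of 1.90 Å for N4-C2 at the transition state came out 0.40 Å too long.

The two breaking bonds come next. The calculation starts from C7-C2 at 1.51 Å at the reactant end of the path and C8-N4 at 1.36 Å. At the saddle point it finds C7-C2 at 2.48 Å at the transition state and C8-N4 at 1.58 Å.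

How are the electrons shared among the four bonds at that point? A convention is needed here: charges are IAO charges and bond orders are Wiberg bond orders in the IAO basis, at B3LYP-D3(BJ)/def2-SVP. Among the forming bonds, the bond order of N4-C2 at the transition state, 0.87, is larger than that of C7-C8, 0.32. Among the breaking bonds, the bond order of C7-C2 at the transition state, 0.23, is smaller than that of C8-N4, 0.75. Around the imine carbon, along the path N4-C2 and C7-C2 change together. For the ring closure, along the path C7-C8 lags behind C7-C2. For the amide bond, along the path N4-C2 changes before C8-N4. As to the course as a whole, the path runs in one stage.

The charges belong to the same question. On the methylene carbon the calculation gives -0.27 e on C7 at the reactant end of the path and -0.50 e on C7 at the transition state. On the nitrogen it gives -0.48 e on N4 at the reactant end of the path and -0.26 e on N4 at the transition state.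

How high is the saddle point? The convention for energies: energies are given in electronic energy at ωB97M-V/def2-TZVP//B3LYP-D3(BJ)/def2-SVP in the gas phase, unless something else is named, and a barrier is counted from the minimum at the reactant end of the path. Between the two ends the calculation gives a reaction energy in electronic energy between the minima at the two ends of the path at ωB97M-V/def2-TZVP//B3LYP-D3(BJ)/def2-SVP in the gas phase that comes to 50.1 kcal/mol. For the climb itself the calculation gives a barrier of 96.9 kcal/mol in electronic energy above the minimum at the reactant end of the path at ωB97M-V/def2-TZVP//B3LYP-D3(BJ)/def2-SVP in the gas phase. On the height: the blind forecast of 65.0 kcal/mol for the barrier in electronic energy above the minimum at the reactant end of the path at ωB97M-V/def2-TZVP//B3LYP-D3(BJ)/def2-SVP in the gas phase came out 31.9 kcal/mol too low.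

Where on the path does the saddle point stand? In the calculation, on average the four forming and breaking bonds stand at 55% of their change in bond order at the transition state. On the position: the blind forecast that the transition state would be late does not hold: the saddle point is central.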